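Notes to self on the nitrone case. On seeing the structures, the forecaster thought of a dipole adding across an alkene to close a ring. It reasoned that the methylene end of the dipole would be open to approach and that the oxygen end would be the nucleophilic one. The forecaster argued that the acetamido nitrogen would push electron density toward the terminal carbon of the alkene. It reasoned that the carbon bearing the acetamido group would then be the poorer one and should be where the oxygen attaches.

On geometry, the forecaster expected the carbon-carbon contact to be the tighter of the two at the saddle point. It reasoned that the carbon next to the amide nitrogen would give up its conjugation reluctantly, so the carbon-oxygen contact should stay longer. On the energy, the forecaster assumed that an unsubstituted dipole carbon would make the climb easy, and it thought that uniting two molecules would add an entropic cost on top. With both new bonds expected to be long still and the alkene expected to be only partly pyramidalised, the forecaster judged that the transition state would be early.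

Now what the drawings say, before any number. The reaction is `C=CC[N+:1](=[CH2:7])[O-:8].CC(=O)N[CH:9]=[CH2:3]>>C=CC[N:1]1[CH2:7][CH2:3][C@@H:9](NC(C)=O)[O:8]1`. For naming, partner A is `C=CC[N+:1](=[CH2:7])[O-:8]`, which bears N1, C7 and O8, and partner B is `[CH2:3]=[CH:9]NC(C)=O`, which bears C3 and C9. Two bonds form: C7-C3 forms and O8-C9 forms. C7-N1 drops to a single bond. C3-C9 drops to a single bond. The product is `C=CC[N:1]1[CH2:7][CH2:3][C@@H:9](NC(C)=O)[O:8]1`, a five-membered ring holding N1 and O8 side by side, with the acetamido group on C9 and the allyl group still on N1. At the transition state the reacting atoms form a ring of five atoms, and the approach is the exo one.

Geometry comes next. As for the course of the reaction, the path has a single stage, and the saddle point carries a single imaginary frequency of 400i cm-1. The optimised structure there has C7-C3 measuring 2.10 Å at the transition state. The forecast of 2.20 Å for C7-C3 came out 0.10 Å too long, which counts as a hit. For reference, the finished ring shows C7-C3 measuring 1.54 Å at the product end of the path. Turning to the other new contact, the saddle point has O8-C9 measuring 2.24 Å at the transition state. On this length, the forecast of 2.40 Å for O8-C9 came out 0.16 Å too long. In the finished ring I note O8-C9 measuring 1.45 Å at the product end of the path.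

How far have the bonds come? A convention to fix before reading these: the charges are IAO charges and the bond orders are of Wiberg's kind, in the IAO basis, at B3LYP-D3(BJ)/def2-SVP. By that count, C7-C3 stands at 44% of its change in bond order at the transition state, and O8-C9 stands at 30% of its change in bond order. On average the two forming bonds stand at 37% of their change in bond order. The calculation also assigns a synchronicity of 0.81 at the transition state. Within the ring, the old bonds show a bond order of 1.35 for C7-N1 at the transition state, a bond order of 1.48 for C3-C9 and a bond order of 1.20 for N1-O8. Charge flow between the two molecules is worth a line: partner A has taken up 0.05 e of charge at the transition state. Where the saddle point lies on the path: the blind forecast that the transition state would be early holds: the saddle point is early.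

Energies close the notes. Convention to remember: barriers are counted from the separated molecules; unless something else is named they are given in free energy (low modes after Grimme, 1 atm), in the gas phase, at ωB97M-V/def2-TZVP//B3LYP-D3(BJ)/def2-SVP. Splitting the electronic climb into its parts, the 14.7 kcal/mol of electronic energy to distort partner A, the 9.4 kcal/mol of electronic energy to distort partner B and the electronic interaction energy of -18.9 kcal/mol between them add up to the barrier of 5.2 kcal/mol in electronic energy above the separated molecules at B3LYP-D3(BJ)/def2-SVP in the gas phase. Between the two molecules, the electronic distortion energy of partner A at B3LYP-D3(BJ)/def2-SVP in the gas phase, 14.7 kcal/mol, is larger than that of partner B, 9.4 kcal/mol. Across the whole reaction the calculation finds a reaction energy in free energy (low modes after Grimme, 1 atm) between the separate, relaxed molecules of the two sides at ωB97M-V/def2-TZVP//B3LYP-D3(BJ)/def2-SVP in the gas phase that comes to -19.0 kcal/mol. The climb itself comes out as a barrier of 26.4 kcal/mol in free energy (low modes after Grimme, 1 atm) above the separated molecules at ωB97M-V/def2-TZVP//B3LYP-D3(BJ)/def2-SVP in the gas phase. The blind forecast of 22.0 kcal/mol for the barrier in free energy (low modes after Grimme, 1 atm) above the separated molecules at ωB97M-V/def2-TZVP//B3LYP-D3(BJ)/def2-SVP in the gas phase came out 4.4 kcal/mol too low.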